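Let us put the reactant on the board and read what is attached where: `NC(=O)[CH:6]([CH:7]=[C:2]=O)[CH3:3]`. C6 is a saturated carbon with four different neighbours: a hydrogen, the methyl carbon C3, the carbon of the primary amide group, and C7. C7 carries one hydrogen and is doubly bonded to C2, which is doubly bonded to oxygen in turn. The same molecule, labelled for the second channel, is `C[CH:6]([C:8](N)=O)[CH:7]=[C:2]=O`, and there the amide carbon is called C8.

Two groups on C6 can shift, and that is our fork. In channel 1 the methyl group changes place: C3-C6 breaks and C3-C2 forms. In the drawn product C6-C7 rises to a double bond and C2-C7 drops to a single bond, and we get the open-chain `NC(=O)/[CH:6]=[CH:7]/[C:2](=O)[CH3:3]`. In channel 2 the amide carbon changes place: C6-C8 breaks and C8-C7 forms. In the same step C6-C2 forms and closes a three-membered ring of C6, C2 and C7, with C7-C2 drawn single in `C[CH:6]1[C:2](=O)[CH:7]1[C:8](N)=O`. In both channels the reacting atoms make a ring of four at the saddle point.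

What would one say from the structures alone? The forecaster reasoned that a methyl carbon has neither a lone pair nor a pi system to bridge with. It reasoned that the methyl group would hang between its two partners by partial bonds only, so the barrier of channel 1 should be high. The forecaster thought that the stability of the conjugated product would come too late to help. For channel 2 the forecaster argued that the carbonyl pi system of the migrating amide carbon could bridge the two carbons and keep bonding intact. It thought that ring closure at the ketene carbon would help, though the small ring should cost something. The forecaster expected that channel 2 would have the lower barrier by a moderate margin.

Now the two saddle points, lengths to begin with. For the methyl shift the calculation gives C3-C2 at 2.10 Å and C3-C6 at 2.27 Å at the transition state of channel 1. For the amide shift it gives C6-C2 at 1.56 Å and C8-C7 at 1.81 Å and C6-C8 at 1.76 Å at the transition state of channel 2.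

To ask how far each bond has come we need a yardstick: by bond order is meant the Wiberg bond order in the IAO basis, at B3LYP-D3(BJ)/def2-SVP on the data set's geometries. For the methyl shift, C3-C2 has made 42% of its change in bond order at the transition state of channel 1, and C3-C6 has made 61% of its change in bond order. For the amide shift, C6-C2 has made 79% of its change in bond order at the transition state of channel 2, C8-C7 has made 55% of its change in bond order, and C6-C8 has made 37% of its change in bond order. On the ring-closing bond and the arriving amide carbon: C6-C2 is further along than C8-C7 at the transition state of channel 2. On the two bonds of the migrating carbon: at the transition state of channel 2, C6-C8 is less advanced than C8-C7. On where the saddle points sit overall, the transition state is central in both channels.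

Now the energies, and a word on the convention: barriers are counted from the reactant as the data set optimised it on its own; unless something else is named they are given in electronic energy, in the gas phase, at B3LYP-D3/TZVP. The energies are the RGD1 data set's own, at B3LYP-D3/TZVP; the set assigned each saddle point to its reaction with a trained classifier and reports no path followed from any of them at a DFT level; bond orders and charges are ours, at B3LYP-D3(BJ)/def2-SVP on the data set's geometries. On the two product sides, the calculation says that the reaction energy in electronic energy at B3LYP-D3/TZVP in the gas phase (between the molecules of the two sides, each as the data set optimised it on its own) on channel 2, 20.1 kcal/mol, is higher than that on channel 1, -6.6 kcal/mol. On the barriers themselves: the blind forecast that channel 2 would have the lower barrier does not hold: the barrier in electronic energy at B3LYP-D3/TZVP in the gas phase (above the reactant as the data set optimised it on its own) on channel 1, 79.0 kcal/mol, is lower than that on channel 2, 89.8 kcal/mol. On the size of the gap: the blind forecast of 12.0 kcal/mol for the gap by which channel 2 would lie below the other, both barriers taken in electronic energy at B3LYP-D3/TZVP in the gas phase (above the reactant as the data set optimised it on its own), came out 22.8 kcal/mol too large. Stated as a plain difference, the calculation finds that the barrier in electronic energy at B3LYP-D3/TZVP in the gas phase (above the reactant as the data set optimised it on its own) of channel 2 lies 10.8 kcal/mol above that of channel 1. No winner is named among these channels: the data set holds further channels from this reactant that are not told here.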